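Look at the groups on the reacting atoms in `C[C:4]#[N+:9][CH-:6]/[C:2](C(F)F)=[N:8]/C>>C[c:4]1[n:9][cH:6][c:2](C(F)F)[n:8]1C`. C4 carries a methyl group and is drawn with a triple bond to N9, and N9 bears the formal positive charge. N9 is joined to C6, a carbon with one hydrogen and the formal negative charge. C6 is joined to C2, which carries the difluoromethyl group. C2 has a double bond to N8, and N8 has a methyl group of its own.

The step drawn here, read from left to right, is a ring closure of a C-imidoyl nitrile ylide to an imidazole.

The new bond is C4-N8. As drawn, C4-N9 drops to a double bond, C2-N8 drops to a single bond and C6-C2 rises to a double bond. The product `Cc1ncc(C(F)F)n1C` is a five-membered ring with two nitrogens and no formal charges.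

How high is the climb to that ring? From which starting point is it counted? How far does the figure move with the method and the medium? Where does the step end up?

The level is ωB97M-V/def2-TZVP//B3LYP-D3(BJ)/def2-SVP in the gas phase and the energies are given in electronic energy, unless something else is named; a barrier is counted from the reactant at its lowest located minimum. The ring closure faces a barrier in electronic energy above the reactant at its lowest located minimum at ωB97M-V/def2-TZVP//B3LYP-D3(BJ)/def2-SVP in the gas phase that comes to 0.7 kcal/mol.

Now the starting point of the count. The path has a minimum of its own at its reactant end, and the same saddle point carries a barrier in electronic energy above the minimum at the reactant end of the path at ωB97M-V/def2-TZVP//B3LYP-D3(BJ)/def2-SVP in the gas phase that comes to 0.7 kcal/mol.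

Next comes the method, which a bench chemist reading such a figure needs to see spelled out. With the saddle point and the minima on both sides kept as optimised at B3LYP-D3(BJ)/def2-SVP, the barrier in electronic energy above the reactant at its lowest located minimum in the gas phase comes to 1.5 kcal/mol at B3LYP-D3(BJ)/def2-SVP, 2.3 kcal/mol at B3LYP/6-31G(d), 1.5 kcal/mol at PBE0-D3(BJ)/def2-SVP, 1.2 kcal/mol at ωB97X-D/def2-SVP and 0.7 kcal/mol at ωB97M-V/def2-TZVP.

Each method can then be held against the one that made the geometries. Set against B3LYP-D3(BJ)/def2-SVP, B3LYP/6-31G(d)//B3LYP-D3(BJ)/def2-SVP moves the barrier, counted from the reactant at its lowest located minimum, by 0.8 kcal/mol, which counts as about the same, both in electronic energy in the gas phase. The next comparison runs the same way: set against B3LYP-D3(BJ)/def2-SVP, PBE0-D3(BJ)/def2-SVP//B3LYP-D3(BJ)/def2-SVP moves the barrier, counted from the reactant at its lowest located minimum, by 0.0 kcal/mol, which counts as about the same, both in electronic energy in the gas phase. The third one completes the set: set against B3LYP-D3(BJ)/def2-SVP, ωB97X-D/def2-SVP//B3LYP-D3(BJ)/def2-SVP moves the barrier, counted from the reactant at its lowest located minimum, by 0.3 kcal/mol, which counts as about the same, both in electronic energy in the gas phase.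

Solvent comes last, with two media and two continuum treatments of each. Going from the gas phase to a conductor-like polarizable continuum model of acetonitrile at B3LYP-D3(BJ)/def2-SVP, in electronic energy, moves the barrier, counted from the reactant at its lowest located minimum, by 0.9 kcal/mol, which counts as about the same. The other treatment of that medium comes next: going from the gas phase to the SMD (solvation model based on density) continuum model of acetonitrile at B3LYP-D3(BJ)/def2-SVP, in electronic energy, moves the barrier, counted from the reactant at its lowest located minimum, by 0.9 kcal/mol, which counts as about the same. Then a second medium enters: going from the gas phase to a conductor-like polarizable continuum model of toluene at B3LYP-D3(BJ)/def2-SVP, in electronic energy, moves the barrier, counted from the reactant at its lowest located minimum, by 0.5 kcal/mol, which counts as about the same. Its other treatment closes the solvent check: going from the gas phase to the SMD (solvation model based on density) continuum model of toluene at B3LYP-D3(BJ)/def2-SVP, in electronic energy, moves the barrier, counted from the reactant at its lowest located minimum, by 0.5 kcal/mol, which counts as about the same.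

That leaves the finished ring.

The step has a reaction energy in electronic energy between the minima at the two ends of the path at B3LYP-D3(BJ)/def2-SVP in the gas phase that comes to -62.9 kcal/mol.

It also has a reaction energy in electronic energy between the minima at the two ends of the path at ωB97M-V/def2-TZVP//B3LYP-D3(BJ)/def2-SVP in the gas phase that comes to -69.8 kcal/mol.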